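`N#C[C:5]#[N+:7][O-:9].C[N:1](C)/[CH:2]=[CH:6]/C=O`

On seeing the structures, the forecaster thought of a dipolar cycloaddition in which the dipole's empty orbital would interact with the alkene's filled orbital. The forecaster reasoned that the cyano group should make the dipole a strong electrophile, and that the amino nitrogen N1 should feed electron density into the alkene. With both partners activated in this way, the barrier was expected to be lower than for unactivated partners. The forecaster argued that the step should release much energy, since a ring would be gained, and that the transition state should therefore lie early. The forecaster reasoned that the dipole carbon should be the most electrophilic site, so the carbon-carbon contact was expected to be the shorter of the two and the carbon-oxygen contact the longer.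

What can be read off the drawings is this. In the names used from here on, partner A is `N#C[C:5]#[N+:7][O-:9]`, which bears C5, N7 and O9, and partner B is `C[N:1](C)/[CH:2]=[CH:6]/C=O`, which bears N1, C2 and C6. C5-C2 forms and O9-C6 forms, and the product `C[N:1](C)[C@H:2]1[C:5](C#N)=[N:7][O:9][C@@H:6]1C=O` holds a five-membered ring that carries the dimethylamino group on C2, the formyl group on C6 and the cyano group on C5. The whole change, with its labels, is `N#C[C:5]#[N+:7][O-:9].C[N:1](C)/[CH:2]=[CH:6]/C=O>>C[N:1](C)[C@H:2]1[C:5](C#N)=[N:7][O:9][C@@H:6]1C=O`.

The geometry of the saddle point comes before any energy. According to the calculation, the path has a single stage, and the optimised saddle point has a single imaginary frequency of 387i cm-1. The carbon-carbon contact is taken up at once: the structure shows C5-C2 measuring 2.12 Å at the transition state. The forecast of 2.20 Å for C5-C2 was 0.08 Å too long, which counts as a hit. For the contact to oxygen, the same structure has O9-C6 measuring 2.21 Å. On that distance, the forecast of 2.55 Å for O9-C6 was 0.34 Å too long.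

How far the electrons have moved at this geometry is a separate question, and it needs a convention: bond orders are Wiberg bond orders in the IAO basis and charges are IAO charges, at B3LYP-D3(BJ)/def2-SVP. By that count, C5-C2 has covered 38% of the way to its product bond order at the transition state, and O9-C6 has covered 29% of the way to its product bond order. Over the pair, the two forming bonds have made 34% of their change in bond order on average. As to the position of the saddle point along the path, the blind forecast that the transition state would be early holds: the transition state is early.

The direction of charge flow can be stated as well: partner A has taken up 0.19 e of charge at the transition state. On the orbital side, the gap from the HOMO of partner A to the LUMO of partner B at B3LYP-D3(BJ)/def2-SVP, 7.6 eV, is larger than the gap from the HOMO of partner B to the LUMO of partner A at B3LYP-D3(BJ)/def2-SVP, 3.5 eV.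

There remains the height of the saddle point. For what comes next, energies are given in electronic energy at PBE0-D3(BJ)/def2-TZVP//B3LYP-D3(BJ)/def2-SVP in the gas phase, unless something else is named, and a barrier is counted from the separated molecules. A decomposition is available at the level of the geometry: the 30.8 kcal/mol of electronic energy to distort partner A, the 8.4 kcal/mol of electronic energy to distort partner B and the electronic interaction energy of -25.0 kcal/mol between them add up to the barrier of 14.2 kcal/mol in electronic energy above the separated molecules at B3LYP-D3(BJ)/def2-SVP in the gas phase. The product side lies at a -29.6 kcal/mol reaction energy in electronic energy between the separate, relaxed molecules of the two sides at PBE0-D3(BJ)/def2-TZVP//B3LYP-D3(BJ)/def2-SVP in the gas phase. For the climb itself the computed result is a barrier in electronic energy above the separated molecules at PBE0-D3(BJ)/def2-TZVP//B3LYP-D3(BJ)/def2-SVP in the gas phase that comes to 16.1 kcal/mol. The blind forecast of 11.0 kcal/mol for the barrier in electronic energy above the separated molecules at PBE0-D3(BJ)/def2-TZVP//B3LYP-D3(BJ)/def2-SVP in the gas phase was 5.1 kcal/mol too low. PBE0-D3(BJ)/def2-TZVP puts this step's reaction energy too high: on the same geometries ωB97M-V/def2-TZVP gives -37.5 kcal/mol.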